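The first thought on seeing these structures would be of a dipole with two ends and of a triple bond for it to meet. We put the step up in full on the board: `C[C:5](C)=[S+:6][O-:9].C[C:8]#[C:3]c1ccc(F)cc1>>C[C:5]1(C)[S:6][O:9][C:3](c2ccc(F)cc2)=[C:8]1C`.

The step drawn here, read from left to right, is a 1,3-dipolar cycloaddition of a sulfine (a thiocarbonyl oxide) to an alkyne.

Partner A is `C[C:5](C)=[S+:6][O-:9]`, which bears C5, S6 and O9, and partner B is `C[C:8]#[C:3]c1ccc(F)cc1`, which bears C3 and C8.

Let us read the drawing slowly. C5 carries two methyl groups and a double bond to S6, and S6 carries O9. The formal charges sit on S6, which is positive, and on O9, which is negative. C3 carries the fluorophenyl ring, C8 carries a methyl group, and the two are joined by the triple bond. Two bonds form, C5-C8 and O9-C3, and the product has a ring of five atoms. C5-S6 drops to a single bond, and C8-C3 is a double bond on the right of the arrow.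

Now we follow the forecaster, who had only this drawing. The forecaster reasoned that O9 was the nucleophilic end of the dipole. It expected C5 to be the less nucleophilic end, with its two methyl groups hindering the approach. The forecaster reasoned, probably mistakenly, that the fluorophenyl ring would make C3 the more electrophilic alkyne carbon toward that oxygen, a role that such a ring usually gives to the far carbon, C8. It expected O9-C3 to run ahead at the transition state, with C5-C8 lagging at a long distance. On the height of the climb, the forecaster argued that the linear triple bond must bend. It reasoned that the sulfine must lose its conjugation. It expected the two methyl groups on C5 to add a further cost. The forecaster guessed a number for the barrier above the encounter complex. It pictured one bond advanced and the other long, with the ring only partly formed. The forecaster concluded that the transition state would sit midway between reactants and product, and it called that state central.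

Now we go to the calculation, and we begin with the kind of path it finds. Along the path the bonds change in one stage, and the saddle point carries a single imaginary frequency of 394i cm-1.

How far apart are the forming atoms at that point? The optimised structure has C5-C8 measuring 2.21 Å at the transition state, and the forecast of 2.45 Å for C5-C8 is 0.24 Å longer than the calculated value. Across the ring, the computed geometry has O9-C3 measuring 2.23 Å, and the forecast of 2.05 Å for O9-C3 is 0.18 Å shorter than the calculated value. For scale, the ring in the product has C5-C8 measuring 1.53 Å at the product end of the path and O9-C3 measuring 1.37 Å.

We turn from distances to the bonds themselves, and the charges are IAO charges and the bond orders are of Wiberg's kind, in the IAO basis, at B3LYP-D3(BJ)/def2-SVP. At the saddle point we find a C5-C8 bond order of 0.35 at the transition state and an O9-C3 bond order of 0.26. The bonds present from the start stand at a C5-S6 bond order of 1.27, a C8-C3 bond order of 2.34 and an S6-O9 bond order of 1.14. Set against the whole path, C5-C8 has made 36% of its change in bond order, and O9-C3 has made 25% of its change in bond order. The blind forecast that O9-C3 would run ahead does not hold: by this measure C5-C8 leads. The step has a synchronicity of 0.82 at the transition state. The two forming bonds have made 30% of their change in bond order on average at the transition state. The blind forecast that the transition state would be central does not hold: this is an early transition state.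

What does it cost to reach that point? Unless something else is named, an energy here is a free energy (harmonic, 1 atm) at ωB97M-V/def2-TZVP on geometries from B3LYP-D3(BJ)/def2-SVP in the gas phase, and a barrier is counted from the complex of the two partners. Both partners pay for their shape at the saddle point: the electronic distortion energy of partner A at B3LYP-D3(BJ)/def2-SVP in the gas phase, 15.6 kcal/mol, and that of partner B, 15.1 kcal/mol, are about the same. Against this stands an electronic interaction energy of -15.1 kcal/mol between the two distorted partners at the transition state at B3LYP-D3(BJ)/def2-SVP in the gas phase. Looking at the frontier orbitals, the gap from the HOMO of partner A to the LUMO of partner B at B3LYP-D3(BJ)/def2-SVP, 5.5 eV, is larger than the gap from the HOMO of partner B to the LUMO of partner A at B3LYP-D3(BJ)/def2-SVP, 4.4 eV.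

Where does the path end? Over the whole step the calculation arrives at a reaction energy in free energy (harmonic, 1 atm) between the minima at the two ends of the path at ωB97M-V/def2-TZVP//B3LYP-D3(BJ)/def2-SVP in the gas phase that comes to -31.8 kcal/mol.

And the climb itself? One figure for the board is a barrier of 15.7 kcal/mol in electronic energy above the separated molecules at B3LYP-D3(BJ)/def2-SVP in the gas phase. The figure we came for is a barrier of 35.4 kcal/mol in free energy (harmonic, 1 atm) above the complex of the two partners at ωB97M-V/def2-TZVP//B3LYP-D3(BJ)/def2-SVP in the gas phase. The blind forecast of 26.0 kcal/mol for the barrier in free energy (harmonic, 1 atm) above the complex of the two partners at ωB97M-V/def2-TZVP//B3LYP-D3(BJ)/def2-SVP in the gas phase lies 9.4 kcal/mol under the calculated value.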